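Read as drawn, the azide `CC(C)[N:3]=[N+:2]=[N-:7]` has an isopropyl group on N3, then the middle atom N2 and an unsubstituted terminal N7. In the alkene `C[C:9](C)=[CH:1][N+](=O)[O-]`, C9 bears two methyl groups, and C1 bears a nitro group and one hydrogen. N3 and N7 can pair with C9 and C1 in two ways. Along one branch, the nitro-bearing carbon at terminal nitrogen path, drawn as `CC(C)[N:3]=[N+:2]=[N-:7].C[C:9](C)=[CH:1][N+](=O)[O-]>>CC(C)[N:3]1[N:2]=[N:7][C@H:1]([N+](=O)[O-])[C:9]1(C)C`, N3-C9 and N7-C1 form. Along the other, the nitro-bearing carbon at substituted nitrogen path, drawn as `CC(C)[N:3]=[N+:2]=[N-:7].C[C:9](C)=[CH:1][N+](=O)[O-]>>CC(C)[N:3]1[N:2]=[N:7][C:9](C)(C)[C@H:1]1[N+](=O)[O-]`, N3-C1 and N7-C9 form. On both branches C1-C9 and N2-N3 drop to single bonds, and each product holds a ring of five atoms: N3, N2, N7 and the two former alkene carbons. In `CC(C)[N:3]1[N:2]=[N:7][C@H:1]([N+](=O)[O-])[C:9]1(C)C` C1 with its nitro group is bonded to N7 and C9 to N3, whereas in `CC(C)[N:3]1[N:2]=[N:7][C:9](C)(C)[C@H:1]1[N+](=O)[O-]` C1 is bonded to N3 and C9 to N7.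

The forecaster mistakenly reasoned that N7 would act as the nucleophilic end of the azide and that N3 would be the more electrophilic end; in an azide the substituted nitrogen is the nucleophilic end and the terminal nitrogen the electrophilic one. The forecaster expected the nitro group to polarise the double bond, with C9 as the electrophilic site and C1 as the place where negative charge would be stabilised. The forecaster argued that the two methyl groups on C9 would reinforce this. From that mistaken view of the azide, the forecaster judged that N7 with C9 and N3 with C1 would match these polarities, and that the rival pairing would be mismatched. The forecaster thought that bonding the isopropyl-bearing N3 to the dimethyl-bearing C9 would be difficult to accommodate. The forecaster expected that the nitro-bearing carbon at substituted nitrogen path would have the lower barrier, by a clear separation.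

The level is ωB97M-V/def2-TZVP//B3LYP-D3(BJ)/def2-SVP in the gas phase, the energies are given in electronic energy and a barrier is counted from the separated molecules, unless something else is named. On the order of the two barriers, the blind forecast that the nitro-bearing carbon at substituted nitrogen path would have the lower barrier does not hold: the barrier in electronic energy above the separated molecules at ωB97M-V/def2-TZVP//B3LYP-D3(BJ)/def2-SVP in the gas phase on the nitro-bearing carbon at terminal nitrogen path, 17.8 kcal/mol, is lower than that on the nitro-bearing carbon at substituted nitrogen path, 19.8 kcal/mol. The blind forecast of 4.0 kcal/mol for the gap by which the nitro-bearing carbon at substituted nitrogen path would lie below the other, both barriers taken in electronic energy above the separated molecules at ωB97M-V/def2-TZVP//B3LYP-D3(BJ)/def2-SVP in the gas phase, came out 6.0 kcal/mol too large. In the calculation, the barrier in electronic energy above the separated molecules at ωB97M-V/def2-TZVP//B3LYP-D3(BJ)/def2-SVP in the gas phase of the nitro-bearing carbon at terminal nitrogen path lies 2.0 kcal/mol below that of the nitro-bearing carbon at substituted nitrogen path. The nitro-bearing carbon at terminal nitrogen path is favoured over the nitro-bearing carbon at substituted nitrogen path, of the paths computed.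

Attention now moves to the two transition states. The bond orders are of Wiberg's kind, in the IAO basis and the charges are IAO charges, at B3LYP-D3(BJ)/def2-SVP. The transition state is early in both paths, and the two paths are about the same in the mean share of their change in bond order that the two forming bonds have made and the synchronicity, all at the transition state. The charges on the reacting atoms can be set side by side. For N7, the charge on N7 at the transition state of the nitro-bearing carbon at substituted nitrogen path, -0.18 e, is more negative than that at the transition state of the nitro-bearing carbon at terminal nitrogen path, -0.15 e. For the substituted nitrogen, the calculation has N3 with a charge of -0.18 e at the transition state of the nitro-bearing carbon at substituted nitrogen path beside N3 with a charge of -0.20 e at the transition state of the nitro-bearing carbon at terminal nitrogen path. At the alkene carbons one finds C1 with a charge of -0.09 e at the transition state of the nitro-bearing carbon at substituted nitrogen path, next to C9 with a charge of 0.06 e. The corresponding pair is C1 with a charge of -0.14 e at the transition state of the nitro-bearing carbon at terminal nitrogen path and C9 with a charge of 0.09 e.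

Past the transition states, on the side of the products, the reaction energy in electronic energy between the separate, relaxed molecules of the two sides at ωB97M-V/def2-TZVP//B3LYP-D3(BJ)/def2-SVP in the gas phase on the nitro-bearing carbon at substituted nitrogen path, -33.4 kcal/mol, is lower than that on the nitro-bearing carbon at terminal nitrogen path, -28.6 kcal/mol. A second pair of barriers stands beside the first: the barrier in electronic energy above the separated molecules at B3LYP-D3(BJ)/def2-SVP in the gas phase on the nitro-bearing carbon at substituted nitrogen path, 12.9 kcal/mol, and that on the nitro-bearing carbon at terminal nitrogen path, 12.4 kcal/mol, are about the same.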